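Two bonds have to break in `C[C@:7]1(C(F)(F)F)[CH2:1][C:8](=O)[CH2:4]1>>C[C:7](C(F)(F)F)=[CH2:4].O=[C:8]=[CH2:1]`: C1-C7 and C4-C8. I read the drawing next. The ring has four members. C8 holds the carbonyl oxygen and joins C1 and C4. C7 holds the methyl and trifluoromethyl groups and also joins C1 and C4. C1-C8 rises to a double bond in the ketene. C7-C4 rises to a double bond in the alkene. As drawn, from left to right, this step is a [2+2] cycloreversion of a cyclobutanone to a ketene and an alkene.

Now my questions. How high is the saddle point? Which number do I call the barrier? How far does that number move with the kind of energy, with the level, with the medium?

I need a convention before I quote anything, and I fix it now: unless something else is named, barriers are counted from the reactant at its lowest located minimum and given in electronic energy, in the gas phase, at ωB97M-V/def2-TZVP//B3LYP-D3(BJ)/def2-SVP. I begin with the bare electronic energy, and the saddle point stands at a barrier of 63.9 kcal/mol at ωB97M-V/def2-TZVP//B3LYP-D3(BJ)/def2-SVP in the gas phase, in electronic energy, above the reactant at its lowest located minimum.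

Now I go through the kinds of energy, one at a time. With zero-point energy I write down a barrier of 61.4 kcal/mol at ωB97M-V/def2-TZVP//B3LYP-D3(BJ)/def2-SVP in the gas phase, in electronic energy with zero-point energy, above the reactant at its lowest located minimum. Enthalpy brings a barrier of 61.8 kcal/mol at ωB97M-V/def2-TZVP//B3LYP-D3(BJ)/def2-SVP in the gas phase, in enthalpy, above the reactant at its lowest located minimum. For free energy I note a barrier of 61.0 kcal/mol at ωB97M-V/def2-TZVP//B3LYP-D3(BJ)/def2-SVP in the gas phase, in free energy (harmonic, 1 atm), above the reactant at its lowest located minimum. Treating the low modes the other way brings a barrier of 61.0 kcal/mol at ωB97M-V/def2-TZVP//B3LYP-D3(BJ)/def2-SVP in the gas phase, in free energy (low modes after Grimme, 1 atm), above the reactant at its lowest located minimum.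

One definition belongs here. For a dissolved species, the standard state is the reference concentration at which its free energy is counted. Switching that reference gives me a barrier of 61.0 kcal/mol at ωB97M-V/def2-TZVP//B3LYP-D3(BJ)/def2-SVP in the gas phase, in free energy (harmonic, 1 M), above the reactant at its lowest located minimum. Making both changes gives me a barrier of 61.0 kcal/mol at ωB97M-V/def2-TZVP//B3LYP-D3(BJ)/def2-SVP in the gas phase, in free energy (low modes after Grimme, 1 M), above the reactant at its lowest located minimum.

I make the same swap on the level of the geometries. There, the barrier, counted from the reactant at its lowest located minimum, falls by 2.5 kcal/mol when electronic energy with zero-point energy takes the place of electronic energy at B3LYP-D3(BJ)/def2-SVP in the gas phase. The enthalpy case comes next: the barrier, counted from the reactant at its lowest located minimum, falls by 2.1 kcal/mol when enthalpy takes the place of electronic energy at B3LYP-D3(BJ)/def2-SVP in the gas phase. I close the kinds of energy with this one: the barrier, counted from the reactant at its lowest located minimum, falls by 2.9 kcal/mol when free energy (harmonic, 1 M) takes the place of electronic energy at B3LYP-D3(BJ)/def2-SVP in the gas phase.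

Next I keep the geometries and change the level. Side by side, the barrier in electronic energy above the reactant at its lowest located minimum in the gas phase, always with the saddle point and the minima on both sides as optimised at B3LYP-D3(BJ)/def2-SVP, comes to 56.6 kcal/mol at B3LYP-D3(BJ)/def2-SVP, 62.1 kcal/mol at M06-2X/def2-TZVP, 67.1 kcal/mol at ωB97X-D/def2-SVP and 63.9 kcal/mol at ωB97M-V/def2-TZVP. I take the shifts one by one. For the first functional, in electronic energy in the gas phase, the change from B3LYP-D3(BJ)/def2-SVP to M06-2X/def2-TZVP//B3LYP-D3(BJ)/def2-SVP raises the barrier, counted from the reactant at its lowest located minimum, by 5.5 kcal/mol. For the second, in electronic energy in the gas phase, the change from B3LYP-D3(BJ)/def2-SVP to ωB97X-D/def2-SVP//B3LYP-D3(BJ)/def2-SVP raises the barrier, counted from the reactant at its lowest located minimum, by 10.5 kcal/mol.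

Last comes the medium, and I take four continuum models in turn. I start with the polar solvent. Going from the gas phase to a conductor-like polarizable continuum model of acetonitrile at B3LYP-D3(BJ)/def2-SVP, in electronic energy, lowers the barrier, counted from the reactant at its lowest located minimum, by 2.1 kcal/mol. Going from the gas phase to the SMD (solvation model based on density) continuum model of acetonitrile at B3LYP-D3(BJ)/def2-SVP, in electronic energy, lowers the barrier, counted from the reactant at its lowest located minimum, by 1.1 kcal/mol. I move on to the aromatic solvent. Going from the gas phase to a conductor-like polarizable continuum model of toluene at B3LYP-D3(BJ)/def2-SVP, in electronic energy, moves the barrier, counted from the reactant at its lowest located minimum, by 1.0 kcal/mol: the two values count as about the same. Going from the gas phase to the SMD (solvation model based on density) continuum model of toluene at B3LYP-D3(BJ)/def2-SVP, in electronic energy, moves the barrier, counted from the reactant at its lowest located minimum, by 0.2 kcal/mol: the two values count as about the same.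

Where does the step lead? The step has a reaction energy of 25.0 kcal/mol at B3LYP-D3(BJ)/def2-SVP in the gas phase, in electronic energy, between the minima at the two ends of the path. It also has a reaction energy of 26.0 kcal/mol at ωB97M-V/def2-TZVP//B3LYP-D3(BJ)/def2-SVP in the gas phase, in electronic energy, between the minima at the two ends of the path.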